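A: Which bonds have to be made and broken in `Cl[C:9]1=[CH:1]C[CH:2]=[CH:3]1.c1coc([C:4](c2ccco2)=[S:5])c1>>Cl[C:9]1=[CH:3][C@H:2]2C[C@@H:1]1[S:5][C:4]2(c1ccco1)c1ccco1`, and what does the barrier of this step look like?

B: The step drawn here, read from left to right, is a hetero-Diels-Alder reaction of a diene with a thiocarbonyl compound. The bonds to be made are C2-C4 and C1-S5. None of the drawn bonds breaks outright: C4-S5 drops to a single bond, C9-C1 drops to a single bond, C2-C3 drops to a single bond, and C3-C9 rises to a double bond.

Take the diene first, `Cl[C:9]1=[CH:1]C[CH:2]=[CH:3]1`. It is a five-membered carbon ring, and its atoms run from C9 to C1, on to a methylene carbon, then to C2 and C3, and back to C9. The double bonds are C9-C1 and C2-C3, joined through the single bond C3-C9. Its two ends, C1 and C2, each bear one hydrogen, and the methylene carbon links them. C9 carries the chlorine and C3 carries one hydrogen.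

The partner, `c1coc([C:4](c2ccco2)=[S:5])c1`, is the thiocarbonyl compound. Its C4 is double-bonded to S5 and bears two furan rings, each attached through the ring carbon next to the ring oxygen. S5 is the terminal atom of the molecule.

C2 is the end of the diene that takes C4, and C1 is the end that takes S5. S5 therefore lands on the carbon beside the chlorine-bearing C9.

The product, `Cl[C:9]1=[CH:3][C@H:2]2C[C@@H:1]1[S:5][C:4]2(c1ccco1)c1ccco1`, has a new six-membered ring of C1, S5, C4, C2, C3 and C9, bridged by the methylene carbon. C4 now bears S5, C2 and both furan rings, and S5 links C4 to C1.

Both barriers start from the separated molecules; B3LYP-D3(BJ)/def2-SVP is the level of geometries, harmonic frequencies and energies alike; the gases are ideal, 1 atm each, 298.15 K; in this class two molecules meet at the saddle point. Three terms lead from the electronic barrier to the free energy of activation: zero-point energy, thermal enthalpy, and minus the temperature times the entropy, each as a change. This step's barrier is 2.8 kcal/mol in electronic energy and 17.7 kcal/mol in free energy: a correction of +14.9 kcal/mol. +14.3 kcal/mol is the entropy term by itself: where two molecules moved and turned freely, one unit does so at the saddle point, and the rest has become vibration. Among 148 steps of this class the correction runs from +13.8 kcal/mol to +15.8 kcal/mol in four cases of five, with +14.7 kcal/mol as its median; the step told here lies inside that range. With 14.7 kcal/mol added, the electronic barrier met the barrier in free energy within 1.1 kcal/mol in at least four of five counted steps; the same serves for a further step of the class. Applied here the rule yields 17.5 kcal/mol, the calculation 17.7 kcal/mol; that leaves 0.2 kcal/mol, which is inside the margin.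

How often such an estimate holds was counted on some computed cases of the class; for further cases it may hold less often.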